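Look at what sits on and next to the reacting atoms in this reaction, reading it from left to right: `Fc1cccc([C:8]#[N+:6][S-:1])c1.CC(C)(C)[C:5]#[CH:2]>>CC(C)(C)[c:5]1[c:8](-c2cccc(F)c2)[n:6][s:1][cH:2]1`. As drawn, from left to right, this step is a 1,3-dipolar cycloaddition of a nitrile sulfide to an alkyne.

What does the left-hand dipole carry? Its chain runs through C8, N6 and S1, with a triple bond C8-N6, a formal positive charge on N6 and a formal negative charge on S1. C8 bears a phenyl ring, and that ring has a fluorine meta to the ring carbon attached to C8. And its partner? That is a terminal alkyne with the triple bond C5-C2. C5 bears a tert-butyl group, and C2 bears a hydrogen.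

Now turn to the right-hand side, where you find one neutral molecule. What is new there? Two bonds form: C8-C5 joins the nitrile sulfide carbon to the alkyne carbon bearing the tert-butyl group, and S1-C2 joins the sulfur to the alkyne carbon bearing the hydrogen. Which bonds are gone? None: no bond breaks in this drawing. C8-N6 and C5-C2, each drawn triple on the left, are ring bonds on the right. The product contains a five-membered ring of three carbons, one nitrogen and one sulfur. Where do the two substituents end up? The fluorinated phenyl ring and the tert-butyl group stand on neighbouring ring atoms, C8 and C5.

Both levels are run on one set of geometries, from B3LYP-D3(BJ)/def2-SVP; electronic energies in the gas phase are used throughout; each reaction energy is taken between the separate, relaxed molecules of the two sides. From B3LYP-D3(BJ)/def2-SVP to B3LYP-D3(BJ)/def2-TZVP this step's reaction energy goes from -74.1 kcal/mol to -71.4 kcal/mol, a shift of +2.7 kcal/mol. Within the class, over 396 counted steps, the same change of level shifts the reaction energy by +3.0 kcal/mol in the median, by +1.8 kcal/mol to +4.3 kcal/mol in eight of ten; this step is among those counted and lies inside that span. On a further step of the class, the reaction energy at B3LYP-D3(BJ)/def2-TZVP is estimated as the one at B3LYP-D3(BJ)/def2-SVP plus 3.0 kcal/mol, allowing 1.3 kcal/mol, that span's farthest reach from its median; the margin tells how well the one level can stand in for the other in this class, not how accurate either is. For this step the rule yields -74.1 kcal/mol plus 3.0 kcal/mol, that is -71.1 kcal/mol; at B3LYP-D3(BJ)/def2-TZVP the calculation gives -71.4 kcal/mol; 0.3 kcal/mol apart, inside the margin. B3LYP-D3(BJ)/def2-TZVP puts this step's reaction energy too high: on the same geometries ωB97M-V/def2-TZVP gives -82.0 kcal/mol.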